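A: Start from the reactant as drawn, `O=C[CH2:3][C@@H:5]1C[C@@H:4]1[CH3:8]`. A cyclopropane carries a methyl group, C8, on C4. The neighbouring ring carbon C5 carries the methylene C3, and C3 sits next to the aldehyde group.
B: And the products?
A: `[CH2:8]=[CH:4]C/[CH:5]=[CH:3]\C=O` and `[H][H]`. H8 comes off the methyl carbon and H3 comes off C3. C8-H8 breaks, C3-H3 breaks, and H8-H3 forms.
B: The three-membered ring is gone in the product. Which of its bonds opens?
A: C4-C5 breaks. C8-C4 rises to a double bond, which gives the terminal alkene. C5-C3 rises to a double bond as well, and that one stands beside the aldehyde group.
B: Count the atoms that take part at the saddle point.
A: H8, C8, C4, C5, C3 and H3. At the saddle point the reacting atoms form a ring of six atoms.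
B: Three bonds break and one forms in a single step. How high is the barrier, and how much does the number move when the level is changed?
A: The convention comes before any number: barriers are counted from the minimum at the reactant end of the path; unless something else is named they are given in electronic energy, in the gas phase, at B3LYP-D3(BJ)/def2-SVP. The saddle point and the minima on both sides of it were optimised there, and the other levels are single points on those structures.
B: Then give me the shifts. What does the dispersion term do by itself?
A: The calculation gives a direct reading: at B3LYP-D3(BJ)/def2-SVP, in electronic energy, the D3(BJ) dispersion term lowers the barrier, counted from the minimum at the reactant end of the path, by 2.7 kcal/mol.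
B: And the step to the other functional with the other basis set?
A: There, set against B3LYP-D3(BJ)/def2-SVP, M06-2X/def2-TZVP//B3LYP-D3(BJ)/def2-SVP raises the barrier, counted from the minimum at the reactant end of the path, by 8.3 kcal/mol, both in electronic energy in the gas phase.
B: Now the barriers themselves, in that order of levels.
A: According to the calculation, with the saddle point and the minima on both sides kept as optimised at B3LYP-D3(BJ)/def2-SVP, the barrier in electronic energy above the minimum at the reactant end of the path in the gas phase comes to 57.6 kcal/mol at B3LYP-D3(BJ)/def2-SVP, 60.3 kcal/mol at B3LYP/def2-SVP and 65.9 kcal/mol at M06-2X/def2-TZVP.
B: What about the reaction energy at the geometry's own level?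
A: The calculation gives a reaction energy in electronic energy between the minima at the two ends of the path at B3LYP-D3(BJ)/def2-SVP in the gas phase that comes to 28.4 kcal/mol.
B: Without the dispersion term?
A: It gives a reaction energy in electronic energy between the minima at the two ends of the path at B3LYP/def2-SVP//B3LYP-D3(BJ)/def2-SVP in the gas phase that comes to 28.3 kcal/mol.
B: And at the third level?
A: There the calculation gives a reaction energy in electronic energy between the minima at the two ends of the path at M06-2X/def2-TZVP//B3LYP-D3(BJ)/def2-SVP in the gas phase that comes to 31.2 kcal/mol.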